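`CC(C)/[CH:6]=[S+:3]/[O-:2].C/[CH:8]=[CH:7]/C>>CC(C)[C@@H:6]1[S:3][O:2][C@H:7](C)[C@H:8]1C`

`CC(C)/[CH:6]=[S+:3]/[O-:2].C/[CH:8]=[CH:7]/OC(F)(F)F>>CC(C)[C@H:6]1[S:3][O:2][C@@H:7](OC(F)(F)F)[C@@H:8]1C`

As drawn, from left to right, either reaction is a 1,3-dipolar cycloaddition of a sulfine (a thiocarbonyl oxide) to an alkene.

The single change between the two structures sits on C7 of the alkene: the methyl member carries a methyl group there, and the trifluoromethoxy member carries a trifluoromethoxy group, joined to C7 through its oxygen atom. This group stands directly on a reacting atom, one that gains a bond. The sulfine is the same molecule in both reactions. Its C6 bears an isopropyl group and one hydrogen and is double-bonded to S3, which carries the formal positive charge; S3 is singly bonded to O2, which carries the formal negative charge. In the alkene, the double bond joins C8 to C7, and C8 bears a methyl group in both members. Two bonds form in each reaction: C6-C8 forms between the carbon end of the sulfine and C8, and O2-C7 forms between its oxygen end and C7. No bond breaks as drawn, while C6-S3 drops to a single bond and C8-C7 drops to a single bond. Each product is a neutral saturated ring of five atoms, running C6, S3, O2, C7, C8, with the isopropyl group on C6, a methyl group on C8 and the member's own group on C7.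

The numbers compared are electronic energies at B3LYP-D3(BJ)/def2-SVP; the two barriers have the same kind of zero: the separated molecules; two barriers that lie 1.0 kcal/mol or less apart count as too close to call; the geometries come from the gas phase for both media. In the gas phase, the methyl member has a barrier of 8.7 kcal/mol and the trifluoromethoxy member one of 7.6 kcal/mol: the trifluoromethoxy member has the lower barrier, by 1.1 kcal/mol. In a conductor-like polarizable continuum model of toluene the barrier is 9.5 kcal/mol for the methyl member and 8.7 kcal/mol for the trifluoromethoxy member: the two lie 0.8 kcal/mol apart, too close to call. The methyl member's barrier moves by +0.8 kcal/mol from the gas phase to the conductor-like model of toluene, the trifluoromethoxy member's by +1.1 kcal/mol; taken as the trifluoromethoxy member's barrier less the methyl member's, the gap is -1.1 kcal/mol in the gas phase and -0.8 kcal/mol in the conductor-like model of toluene, a move of 0.3 kcal/mol. Across 436 counted pairs of 356 reactions in this class, by size, the median move is 1.2 kcal/mol for a barrier and 0.3 kcal/mol for a gap, and eight gaps of ten move by 0.6 kcal/mol or less; the order that is called in the gas phase, in 297 pairs, stands in the conductor-like model of toluene in 272, is turned round in none and is too close to call in 25; the count takes in this pair too. If a further pair of this class is in question, carry the gap over from the gas phase to the conductor-like model of toluene unchanged and allow 0.6 kcal/mol, which covers eight cases of ten; a barrier by itself moves by 1.2 kcal/mol in the median, at least twice as far as a gap (0.3 kcal/mol); these numbers leave aside how near the continuum model comes to the truth. For this pair the gap's move is 0.3 kcal/mol: within the 0.6 kcal/mol that covers eight cases of ten; the trifluoromethoxy member has the lower barrier in the gas phase; in the conductor-like model of toluene the two are too close to call.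

How often such an estimate holds was counted on some computed cases of the class; for further cases it may hold less often.

A basis as small as def2-SVP describes oxidised sulfur poorly. With the geometries unchanged, a better level, ωB97M-V/def2-TZVP, gives gas-phase barriers of 19.2 kcal/mol for the methyl member and 19.0 kcal/mol for the trifluoromethoxy member.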